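The bonds to be made and broken are read from the reaction as drawn, `O=C(C(F)(F)F)[C:1]#[N+:9][S-:2].CN(C)[C:7]#[N:3]>>CN(C)[c:7]1[s:2][n:9][c:1](C(=O)C(F)(F)F)[n:3]1`: C1-N3 and S2-C7 are to be made, and none is drawn as broken. As drawn, from left to right, this step is a 1,3-dipolar cycloaddition of a nitrile sulfide to a nitrile. The nitrile sulfide `O=C(C(F)(F)F)[C:1]#[N+:9][S-:2]` carries the triple bond C1-N9, with a formal positive charge on N9 and a formal negative charge on the terminal sulfur S2. Its carbon C1 is bonded to the carbonyl carbon of a trifluoroacetyl group. The nitrile `CN(C)[C:7]#[N:3]` has the triple bond N3-C7, with N3 terminal and C7 bonded to the nitrogen of a dimethylamino group. The product `CN(C)[c:7]1[s:2][n:9][c:1](C(=O)C(F)(F)F)[n:3]1` carries no formal charge. It contains a five-membered ring of one sulfur, two nitrogens and two carbons. Read round this ring, the atoms are S2, N9, C1, N3 and C7. The new bond C1-N3 joins the carbon of the nitrile sulfide to the nitrogen of the nitrile, and the new bond S2-C7 joins the sulfur to the nitrile carbon. C1-N9 and N3-C7, triple in the reactants, are drawn as ring bonds in the product. One set of geometries, optimised at B3LYP-D3(BJ)/def2-SVP, serves both levels; the comparison is of electronic energies in the gas phase; each reaction energy is taken between the separate, relaxed molecules of the two sides. This step's reaction energy is -65.7 kcal/mol at M06-2X/def2-TZVP and -71.3 kcal/mol at ωB97M-V/def2-TZVP, a shift of -5.6 kcal/mol. Among the 61 steps counted for this class, shifts run from -5.6 kcal/mol to -4.2 kcal/mol in eight cases of ten, with a median of -5.0 kcal/mol; among those counted, this step lies at the lower end of that span. For a further step of this class, take 5.0 kcal/mol off the value at M06-2X/def2-TZVP, and the result estimates its reaction energy at ωB97M-V/def2-TZVP, with a margin of 0.8 kcal/mol, that span's farthest reach from its median; it is the shift's spread that the margin measures: how near either level comes to the true value is another matter. Worked on this step, -65.7 kcal/mol less 5.0 kcal/mol makes -70.7 kcal/mol; at ωB97M-V/def2-TZVP the calculation gives -71.3 kcal/mol, 0.6 kcal/mol away, inside the margin.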